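On seeing the structures, the forecaster pictured a bridged ketone whose carbonyl carbon would leave in one motion. The step as drawn is `CC(=O)N(C)[C:3]1=[C:1](C(F)(F)F)[C@@H:2]2CC[C@H:6]1[C:7]2=[O:8]>>CC(=O)N(C)[C:3]1=[CH:6]CC[CH:2]=[C:1]1C(F)(F)F.[C-:7]#[O+:8]`. As drawn, from left to right, this step is a cheletropic loss of carbon monoxide from a cyclic ketone to a diene.

In the reactant, C7 bears O8 and is bonded to C2 and C6, the two bridgeheads. Two further links join these bridgeheads: a saturated two-carbon chain and the double bond between C1 and C3. The trifluoromethyl group stands on C1, next to C2, and the amide nitrogen stands on C3, next to C6. Going from left to right, C2-C7 and C6-C7 break, C2-C1 rises to a double bond, C3-C6 rises to a double bond, C7-O8 rises to a triple bond, and C1-C3 drops to a single bond. The products are a conjugated diene and carbon monoxide.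

The forecaster reasoned that forming the diene and releasing stable carbon monoxide would make the step strongly downhill and easy to pass. The transition state should then come early, with both breaking bonds stretched moderately beyond a normal single bond. The forecaster argued that the amide nitrogen on C3 would push electrons into the double bond and that the trifluoromethyl group on C1 would pull them away. It reasoned that C6-C7 could give up its electrons with support from the nitrogen side. C6-C7 was thought to be the further stretched of the two at the transition state. C2-C7 was expected to stretch less, next to the trifluoromethyl-bearing carbon.

The calculation locates a saddle point with a single imaginary frequency of 457i cm-1. The path has a single stage. The optimised reactant has C2-C7 measuring 1.55 Å at the reactant end of the path and C6-C7 measuring 1.55 Å. At the saddle point, the first of these bonds appears as C2-C7 measuring 2.10 Å at the transition state. The forecast of 2.08 Å for C2-C7 was 0.02 Å too short, which counts as a hit. Its partner appears as C6-C7 measuring 2.15 Å. The forecast of 2.20 Å for C6-C7 was 0.05 Å too long, which counts as a hit. Set side by side, C6-C7 at the transition state, 2.15 Å, is longer than C2-C7, 2.10 Å. The motion across the saddle point is shared between the two: C2-C7 makes up 57% of the stretching of the two breaking bonds in the imaginary mode, and C6-C7 makes up 43% of the stretching of the two breaking bonds in the imaginary mode.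

Bond orders offer a second view of the same structure, and here charges are IAO charges and bond orders are Wiberg bond orders in the IAO basis, at B3LYP-D3(BJ)/def2-SVP. The two breaking bonds stand at C2-C7 with a bond order of 0.39 at the transition state and C6-C7 with a bond order of 0.36. Around the ring, the saddle point has C2-C1 with a bond order of 1.35, C3-C6 with a bond order of 1.37 and C1-C3 with a bond order of 1.32. The departing group shows C7-O8 with a bond order of 2.25. The carbon of that group carries 0.40 e on C7 at the reactant end of the path, against 0.19 e on C7 at the transition state.

How far have the breaking bonds come? C2-C7 has covered 57% of the way to its product bond order, and C6-C7 has covered 60% of the way to its product bond order. The two breaking bonds have made 59% of their change in bond order on average, with a synchronicity of 0.97 at the transition state. At the transition state, C6-C7 and C2-C7 are about equally far along. As for the place of the saddle point along the path, the blind forecast that the transition state would be early does not hold: the saddle point is central.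

The remaining question is the height of the climb. Here barriers are counted from the minimum at the reactant end of the path; unless something else is named they are given in electronic energy, in the gas phase, at ωB97M-V/def2-TZVP//B3LYP-D3(BJ)/def2-SVP. For the step as a whole, the calculation has a reaction energy of 8.9 kcal/mol in electronic energy between the minima at the two ends of the path at ωB97M-V/def2-TZVP//B3LYP-D3(BJ)/def2-SVP in the gas phase. In electronic energy at this level, the step is uphill, so the forecast that it would be strongly downhill does not hold. To reach the saddle point, the reactant faces a 40.4 kcal/mol barrier in electronic energy above the minimum at the reactant end of the path at ωB97M-V/def2-TZVP//B3LYP-D3(BJ)/def2-SVP in the gas phase. The blind forecast of 16.0 kcal/mol for the barrier in electronic energy above the minimum at the reactant end of the path at ωB97M-V/def2-TZVP//B3LYP-D3(BJ)/def2-SVP in the gas phase was 24.4 kcal/mol too low.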